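Look at this reaction with the structures and nothing else in front of you: `FC(F)(CO[C@](Cn1c(=O)oc2c1cccc2-c1ccc(OC)cc1)([NH+:6]1CCCC1)[O-:8])F.c1ccc[c:3]([nH:10]1)=[O:9]>>c1cc(OC)ccc1-c1c2c(n(c(=O)o2)C[C@@](OCC(F)(F)F)([N:6]2CCCC2)[OH:8])ccc1.c1[n:10][c:3]([OH:9])ccc1`. The forecaster pictured the pyridone as a partner doing two jobs at once. It pictured N10-H10 reaching toward the alkoxide O8, and it pictured the carbonyl O9 accepting H6 from the ammonium. What happens here is a proton relay through 2-pyridone that turns a zwitterionic tetrahedral adduct into the neutral form. You can read the changes off the drawing: O8-H10 and H6-O9 form, while N6-H6 and N10-H10 break.

Now, what would you make of the charges on the left? The forecaster reasoned that separated charges should be strongly destabilised in the gas phase. It judged that the alkoxide should be a very strong base, and that the ammonium should be unusually acidic. It concluded that neutralisation should be strongly downhill, and that the transition state should lie close to the reactants.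

Which proton should go where? The forecaster expected O8 to be so basic that it would pull H10 off N10 ahead of the other transfer. The forecaster reasoned that H10 should sit largely on O8 in the transition state, with O8-H10 only somewhat beyond a normal hydroxyl bond. It expected N6-H6 to be moderately stretched, with H6 moving toward the pyridone oxygen as that atom became a strong base.

Now to the numbers. Energies and geometries were obtained with OrbMol v2 (a neural network potential). The scale is gas-phase free energy (298 K, 1 atm, Grimme's treatment of low modes), from the starting minimum; in that minimum the molecules form one complex. How high is the step, then? The calculation shows a barrier of 1.8 kcal/mol. The blind forecast of 2.0 kcal/mol for the barrier lies 0.2 kcal/mol over the calculated value. Just one starting conformer and arrangement of the partners was followed.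

Let us go through the geometry bond by bond. Take the new bond on the alkoxide oxygen: the saddle point shows O8-H10 measuring 1.20 Å in the transition state. The forecast of 1.10 Å for O8-H10 is 0.10 Å shorter than the calculated value. For comparison, the product has O8-H10 of length 1.00 Å at the end of the path. Now look across to the pyridone oxygen, where the saddle point has H6-O9 at 1.29 Å in the transition state. Set side by side, O8-H10 in the transition structure, 1.20 Å, is shorter than H6-O9, 1.29 Å. The product, for its part, has H6-O9 at 1.00 Å in the path's last minimum.

How far have the bonds changed at the transition state? The Wiberg bond orders were computed with GFN2-xTB. On the side of the new bonds you find a bond order of 0.44 for O8-H10 at the saddle and a bond order of 0.36 for H6-O9. On the side of the breaking bonds you find a bond order of 0.43 for N10-H10 and a bond order of 0.52 for N6-H6. O9-C3 is drawn double on the left and single on the right. In the optimised structure of the saddle point, the pyridone ring shows a bond order of 1.31 for O9-C3.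

That leaves the distances of the two bonds that break. The reactant has N10-H10 at 1.05 Å at the path's start and an N6-H6 distance of 1.05 Å in the path's first minimum. Over at the saddle point, the pyridone nitrogen gives N10-H10 at 1.29 Å in the transition structure. And the ammonium nitrogen? The transition state has N6-H6 measuring 1.20 Å at the saddle. The guess of 1.20 Å for N6-H6 is exactly the calculated value. The potential stands in for ωB97M-V with def2-TZVPD. The energy of the saddle point was lowered by three tenths of a kcal/mol, to match DFT on like steps.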